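`C=[CH2:3].[H]/N=C(/N)[N:6]=[C:8]=O`

What can be read off the drawn structures? Ethylene, `C=[CH2:3]`, is the same partner in both reactions, and each isocyanate carries its varied group on N6: the carbamimidoyl group in `[H]/N=C(/N)[N:6]=[C:8]=O`, the 2-aminopropan-2-yl group in `CC(C)(N)[N:6]=[C:8]=O`. C8-C3 forms, N6-H3 forms, C3-H3 breaks and N6-C8 drops to a single bond, with the reacting atoms in a ring of four atoms at the transition state. So the change sits directly on a reacting atom, and C8 stands next to it.

How would each group act on these atoms? The forecaster reasoned that the carbamimidoyl group would draw the lone pair of N6 away from the cumulene and leave C8 more electron-deficient. It expected the 2-aminopropan-2-yl group to leave C8 less electron-poor and to hinder the approach of the alkene. The forecaster argued that the electrophilicity of C8 should outweigh a slight loss of basicity at N6. It expected the carbamimidoyl member to have the lower barrier, and it guessed a figure for the gap.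

Energies are given in electronic energy at ωB97M-V/def2-TZVP//B3LYP-D3(BJ)/def2-SVP in the gas phase, unless something else is named, and a barrier is counted from the complex of the two partners. The calculation finds that the barrier in electronic energy above the complex of the two partners at ωB97M-V/def2-TZVP//B3LYP-D3(BJ)/def2-SVP in the gas phase of the carbamimidoyl member lies 3.9 kcal/mol below that of the 2-aminopropan-2-yl member. The blind forecast that the carbamimidoyl member would have the lower barrier holds: the barrier in electronic energy above the complex of the two partners at ωB97M-V/def2-TZVP//B3LYP-D3(BJ)/def2-SVP in the gas phase for the carbamimidoyl member, 60.9 kcal/mol, is lower than that for the 2-aminopropan-2-yl member, 64.8 kcal/mol. On the size of that gap, the blind forecast of 4.0 kcal/mol for the gap by which the carbamimidoyl member would lie below the other, both barriers taken in electronic energy above the complex of the two partners at ωB97M-V/def2-TZVP//B3LYP-D3(BJ)/def2-SVP in the gas phase, came out 0.1 kcal/mol too large, which counts as a hit.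

A gap in energy alone says nothing about the atoms, so the transition states have to be examined bond by bond. The group stands on N6. How long is N6-H3 at each saddle point? N6-H3 at the transition state of the carbamimidoyl member, 1.56 Å, is longer than that bond at the transition state of the 2-aminopropan-2-yl member, 1.50 Å. And what of the carbon-carbon bond at the neighbouring atom? C8-C3 at the transition state of the carbamimidoyl member, 1.69 Å, is shorter than that bond at the transition state of the 2-aminopropan-2-yl member, 1.74 Å.

That leaves the breaking bond, C3-H3, and the progress of all three bonds, which needs a yardstick: the bond orders are of Wiberg's kind, in the IAO basis, at B3LYP-D3(BJ)/def2-SVP. The two members are about the same in the C3-H3 distance, the mean share of their change in bond order that the three forming and breaking bonds have made and the synchronicity, all at the transition state.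

Inside each member, which bond has come furthest? C8-C3 is further along than N6-H3 at the transition state of the carbamimidoyl member, and at the transition state of the carbamimidoyl member, C8-C3 is further along than C3-H3. C8-C3 is further along than N6-H3 at the transition state of the 2-aminopropan-2-yl member.

Where on the path does the saddle point stand? The transition state is central in both members. And where does the step end? The reaction energy in electronic energy between the minima at the two ends of the path at ωB97M-V/def2-TZVP//B3LYP-D3(BJ)/def2-SVP in the gas phase for the 2-aminopropan-2-yl member, -14.1 kcal/mol, is higher than that for the carbamimidoyl member, -18.7 kcal/mol.

One question remains for a sceptic: what do the barriers come to at the level of the geometries? Here the calculation puts a barrier of 57.1 kcal/mol in electronic energy above the complex of the two partners at B3LYP-D3(BJ)/def2-SVP in the gas phase for the carbamimidoyl member. Beside it stands a barrier of 61.8 kcal/mol in electronic energy above the complex of the two partners at B3LYP-D3(BJ)/def2-SVP in the gas phase for the 2-aminopropan-2-yl member.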